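The reaction as drawn, `N[C:2](=O)[NH:6][CH:8]=[O:3]>>[H]/[N:6]=[CH:8]/[O:3][C:2](N)=O`, places an amino group and a carbonyl oxygen on C2, one hydrogen on N6 and one hydrogen on C8. A carbon-oxygen bond forms, a carbon-nitrogen bond breaks, a carbon-nitrogen single bond becomes a double bond and a carbon-oxygen double bond becomes a single bond: this step and the other members of its class, steps that start from one molecule, taken from two public data sets and computed anew, share this pattern of bonds. For the class it counts which bonds change and which of them share an atom, nothing else in the molecule; no member has more than 10 non-hydrogen atoms. The reactant is a urea with a formyl group on one nitrogen: C2 is the urea carbon, N6 is the nitrogen between the two carbonyl carbons, and C8 is the formyl carbon, double-bonded to O3. Along the chain, O3 stands three bonds from C2, through C8 and N6. Between the formyl oxygen O3 and the urea carbon C2 the new C2-O3 bond forms, and the C2-N6 bond breaks, so the carbamoyl unit on C2, with its amino group and carbonyl oxygen, is carried from N6 to O3. The N6-C8 bond rises to a double bond and the C8-O3 bond drops to a single bond. At the saddle point C2, O3, C8 and N6 form a ring of four atoms. In the product, `[H]/[N:6]=[CH:8]/[O:3][C:2](N)=O`, O3 bridges C8 and C2, N6 is an imine nitrogen with one hydrogen, and C8 bears one hydrogen. One level throughout, B3LYP-D3(BJ)/def2-SVP, gas phase, geometries and harmonic frequencies included; in this class one molecule passes through the saddle point; each barrier is taken from the minimum at the reactant end of the path. The zero-point energy is the vibrational energy left at absolute zero; the saddle point's share less the starting point's is added to the electronic barrier. -2.4 kcal/mol: that is the correction of this step, whose barrier is 54.9 kcal/mol in electronic energy and 52.5 kcal/mol with zero-point energy. In the 111 steps counted for this class the median correction is -2.5 kcal/mol, four in five from -2.8 kcal/mol to -1.6 kcal/mol; this step's correction lies inside that range. The rule to carry over: electronic barrier less 2.5 kcal/mol gives the barrier with zero-point energy, within 0.9 kcal/mol for at least four in five counted steps. Applied here the rule yields 52.4 kcal/mol, the calculation 52.5 kcal/mol; that leaves 0.1 kcal/mol, which is inside the margin.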